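Question: in `C[C:4]([CH3:9])=[C:7](C)[N-:1][N+:2]#[C:6]c1ccc(C#N)cc1>>C[C:4](=[CH2:9])/[C:7](C)=[N:1]\[N:2]=[CH:6]\c1ccc(C#N)cc1`, with H9-C6 to be made and H9-C9 to be broken, which further bonds differ between the two sides?

The step drawn here, read from left to right, is a [1,6] shift of hydrogen from a methyl group, cis to the dipole on the far carbon of the vinyl group, to the nitrile carbon of an N-vinyl nitrile imine, giving an azine. This shift is one of two rival steps of this nitrile imine, and this calculation does not show it to beat the other, ring closure to a 4H-pyrazole.

Answer: the reactant is `C[C:4]([CH3:9])=[C:7](C)[N-:1][N+:2]#[C:6]c1ccc(C#N)cc1`, a molecule with no net charge that bears a formal positive charge on N2 and a formal negative charge on N1. N2 and C6 are triply bonded in this drawing. The nitrile carbon C6 bears a phenyl ring with a cyano group in the para position, and it has no hydrogen. C9 is a methyl carbon on C4, and H9 is one of its three hydrogens. C4 and C7 are the vinyl carbons, joined by a double bond, and N1 stands on C7. C4 and C7 each bear one further methyl group. The carbon that gives up H9 and the carbon that receives it are the two ends of a chain of six atoms: C9, C4, C7, N1, N2, C6. The product is `[CH2:9]=[C:4](C)/[C:7](C)=[N:1]\[N:2]=[CH:6]\c1ccc(C#N)cc1`, an azine with no formal charges. In it, C6 bears the former H9, and N2-C6 drops to a double bond. C9 has two hydrogens left and is a methylene end, and C9-C4 rises to a double bond. C4-C7 drops to a single bond. C7-N1 rises to a double bond.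

Both reaction energies are differences between the reactant and the product, each at its lowest located minimum, product side less reactant side; in this class one molecule becomes another; a single level serves throughout, B3LYP-D3(BJ)/def2-SVP in the gas phase, for geometries and harmonic frequencies too; ideal gases, 1 atm for each species, 298.15 K: so the free energies are defined; the entropy term is the step's change of entropy times minus the temperature, and entropy that is lost gives that term a plus sign. This step's reaction energy is -21.0 kcal/mol in electronic energy and -18.9 kcal/mol in free energy: a correction of +2.1 kcal/mol. The entropy term alone comes to +1.9 kcal/mol: as many molecules leave as entered, and what changes is mostly vibration; the rest of the correction, +0.2 kcal/mol, is zero-point energy and thermal enthalpy. Taking every class together, over 17,607 computed steps in which one molecule becomes another, none larger than 26 non-hydrogen atoms, the corrections have their median at +0.1 kcal/mol; -1.6 kcal/mol to +3.1 kcal/mol holds four in five; where no class is known, the rule by the count of molecules adds nothing to the electronic reaction energy; keep a margin of 3.0 kcal/mol. Counting this class alone, 99 steps give a median correction of +1.4 kcal/mol, four in five between +0.6 kcal/mol and +2.5 kcal/mol; this step's own correction lies inside that range. The reaction energy in free energy of a further step of this class is estimated as its electronic reaction energy plus 1.4 kcal/mol, the margin being 1.1 kcal/mol (how far that range reaches from its median: at least four in five of the counted steps stay within that margin); both margins are on the correction between the two kinds of energy, neither on the level's own error; the class's margin, 1.1 kcal/mol, is more than half of its median correction's 1.4 kcal/mol: the class's rule tells the sign of the correction rather than its size. On this step the rule by the count of molecules adds nothing: -21.0 kcal/mol against -18.9 kcal/mol computed, 2.1 kcal/mol apart, inside the count's margin of 3.0 kcal/mol. With the class's median instead, -21.0 kcal/mol plus 1.4 kcal/mol makes -19.6 kcal/mol, 0.7 kcal/mol away from the computed -18.9 kcal/mol, inside the class's margin of 1.1 kcal/mol; here the class's rule comes nearer. B3LYP-D3(BJ)/def2-SVP puts this step's electronic reaction energy too high: on the same geometries ωB97M-V/def2-TZVP gives -30.0 kcal/mol.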